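`Cl[B-:4](Cl)([CH2:1][CH:5]=[CH2:9])[N+:2](C1CCC1)=[CH2:7]`

C9-C7 has to form and C1-B4 has to break, and the drawing shows where: `Cl[B-:4](Cl)([CH2:1][CH:5]=[CH2:9])[N+:2](C1CCC1)=[CH2:7]>>Cl[B:4](Cl)[N:2](C1CCC1)[CH2:7][CH2:9][CH:5]=[CH2:1]`. As drawn, from left to right, this step is a transfer of the allyl group from boron to the imine carbon within the adduct of an allylborane with an imine, over a ring of six, giving an aminoborane.

Look at what sits on the reacting atoms. B4 carries two chlorines and the allyl group, tied on through C1, and it bears a formal minus charge. N2 carries a cyclobutyl group and a formal plus charge, and it is double-bonded to the methylene carbon C7. In the product the allyl chain hangs from C7 through its other end, C9, so C5-C1 rises to a double bond, C9-C5 drops to a single bond, and N2-C7 drops to a single bond.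

Three questions come to mind. Does boron let go of C1 while C9 is reaching C7, or does one bond run ahead? Does charge shift between C9 and C7? And how high is the climb?

A word on terms: bond orders are Wiberg bond orders in the IAO basis and charges are IAO charges, at B3LYP-D3(BJ)/def2-SVP. At the saddle point the reacting atoms form a ring of six, a chair. The optimised structure there has lengths of 2.02 Å for C9-C7 and 1.80 Å for C1-B4 at the transition state. For scale, the ends of the path have C1-B4 measuring 1.64 Å at the reactant end of the path and C9-C7 measuring 1.54 Å at the product end of the path.

How far has each bond come? C9-C7 stands at 47% of its change in bond order at the transition state, and C1-B4 stands at 27% of its change in bond order. Along the path C1-B4 lags behind C9-C7. The two forming and breaking bonds have made 37% of their change in bond order on average at the transition state, and the transition state is early. The path runs in one stage.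

What about the link between boron and nitrogen, and the old double bond? The saddle point has a B4-N2 bond order of 0.93 at the transition state and an N2-C7 bond order of 1.36.

Now the charge on the two carbons that join. The calculation has a charge of -0.33 e on C9 at the reactant end of the path and a charge of -0.05 e on C7. At the saddle point it has a charge of -0.29 e on C9 at the transition state and a charge of -0.09 e on C7.

That leaves the energy. The setting, unless another is named: free energy (harmonic, 1 M), M06-2X/def2-TZVP//B3LYP-D3(BJ)/def2-SVP, the gas phase, with a barrier measured from the minimum at the reactant end of the path. The climb comes out as a barrier of 11.5 kcal/mol at M06-2X/def2-TZVP//B3LYP-D3(BJ)/def2-SVP in the gas phase, in free energy (harmonic, 1 M), above the minimum at the reactant end of the path. Where does the step end? The aminoborane lies at the close of the path, with a -17.9 kcal/mol reaction energy at M06-2X/def2-TZVP//B3LYP-D3(BJ)/def2-SVP in the gas phase, in free energy (harmonic, 1 M), between the minima at the two ends of the path.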